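`C=[CH:12][N:11](C)[C:5](C)=[O:8]` is the one starting molecule of the first reaction, and `[H]/[N:6]=[CH:4]\C` plus `C[C:10](=O)[C:7](N)=O` are the two starting molecules of the second reaction. Take the lone molecule of the first reaction. It is an amide, and its nitrogen has no hydrogen on it. N11 carries three groups: a methyl group, a vinyl group attached through C12, and an acetyl group whose carbonyl carbon is C5 and whose carbonyl oxygen is O8. C5 bears a methyl group of its own, and C12 carries one hydrogen and a double bond to a methylene end. Drawn in full, the change is `C=[CH:12][N:11](C)[C:5](C)=[O:8]>>C=[CH:12][O:8]/[C:5](C)=[N:11]/C`, and the product alone is `C=[CH:12][O:8]/[C:5](C)=[N:11]/C`.

Now go through the four labelled bonds one at a time. C12-O8 forms. N11-C12 breaks. N11-C5 rises to a double bond. C5-O8 drops to a single bond. Read as a whole, the vinyl group moves from N11 to O8. Its own carbon-carbon double bond stands unchanged in both drawings. N11 and O8 stay bonded to C5 from start to end, and both methyl groups stay where they were, one on N11 and one on C5. New at the end is a carbon-nitrogen double bond at C5, with an oxygen on that same carbon and the vinyl group on the other side of that oxygen. The amide group is gone. One molecule went in and one molecule comes out, with the same atoms rearranged. At the transition state the reacting atoms C12, N11, C5 and O8 form a ring of four atoms.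

Next the second reaction in full: `[H]/[N:6]=[CH:4]\C.C[C:10](=O)[C:7](N)=O>>C[C:10](=O)[NH:6][C@@H:4](C)[C:7](N)=O`, with the product alone as `C[C:10](=O)[NH:6][C@@H:4](C)[C:7](N)=O`. One partner is an imine. N6 is double-bonded to C4, N6 keeps a hydrogen, and C4 bears a hydrogen and a methyl group. The other partner is a keto amide. C10 is a ketone carbon with a methyl group and a doubly bonded oxygen. C7 is an amide carbon with an amino group and a doubly bonded oxygen of its own. A single bond, C7-C10, joins the two carbons.

Bond by bond again. C7-C10 breaks. C7-C4 forms. C10-N6 forms. C4-N6 drops to a single bond. Two bonds form, one breaks, and one changes its order. Read as a whole, the keto amide is cut between its two carbonyl carbons, and the two parts end on the two ends of the imine: the acetyl group, C10 with its methyl group and oxygen, ends on N6, and the amide group built on C7 ends on C4. The hydrogen on N6 stays on N6. New at the end is a second amide group, at C10 and N6, beside the one on C7 that came in already made. The ketone is gone, and so is the imine double bond. C4 now carries four different groups, namely a hydrogen, a methyl group, N6 and C7, and the product is drawn with one handedness there. Two molecules went in and one comes out. At the transition state the reacting atoms C7, C10, N6 and C4 form a ring of four atoms.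

Now the two drawings side by side. Each has a ring of four reacting atoms at its transition state, and each has four bonds that change. In each, a double bond between carbon and a heteroatom drops to a single bond: the carbonyl of the amide in the one, the imine in the other. In each, one single bond breaks. The two part ways elsewhere. The one has one new bond and two bonds that change order, the other has two new bonds and one bond that changes order. Nitrogen gives up a vinyl group in the one and takes on an acetyl group in the other. The one ends with its amide group gone, the other with an added amide group. No drawn molecule in either reaction holds a ring. Each ends as one molecule. Counting what enters and looking at the moving atoms, two molecules go into the second reaction, one into the first reaction; in neither is a hydrogen among the atoms whose bonds form or break.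

The level is ωB97M-V/def2-TZVP on geometries from B3LYP-D3(BJ)/def2-SVP in the gas phase throughout; the first reaction's barriers are counted from the minimum at the reactant end of the path, the second's from the separated molecules. Zero-point and thermal terms come from a frequency calculation at B3LYP-D3(BJ)/def2-SVP, at 298.15 K.

The barrier of the first reaction, kind by kind, in kcal/mol: 59.8 (electronic energy), 57.1 (with zero-point energy), 57.2 (enthalpy), 57.0 (free energy, harmonic, 1 atm), 56.9 (free energy, low modes after Grimme, 1 M).

For the second reaction, in kcal/mol: 52.9 in electronic energy, 53.8 with zero-point energy, 53.0 as an enthalpy, 66.9 as a free energy (harmonic, 1 atm), 65.0 as a free energy (low modes after Grimme, 1 M).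

Moving the standard state from 1 atm to 1 M lowers the free-energy barrier by 1.9 kcal/mol at 298.15 K (RT ln 24.46) where two molecules become one saddle point, as in the second reaction, and leaves it as it is where one species goes in, as in the first reaction. The low modes' treatment after Grimme moves the first reaction's barrier by about 0.0 and the second's by about 0.0 kcal/mol in the last step, apart from the standard state.

Set the vinyl shift on the amide beside the union of imine and keto amide: the first reaction's barrier is the higher by 6.9 kcal/mol in electronic energy and the lower by 8.1 kcal/mol in free energy (low modes after Grimme, 1 M): the two have changed places.

Again the single amide stands on one side and the imine with the keto amide on the other.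

Zero-point energy changes the first reaction's barrier less the second's by -3.6, the step to enthalpy by +0.9, the step to free energy by -14.1 and the last step by +1.8 kcal/mol: -15.0 kcal/mol in all, from +6.9 kcal/mol in electronic energy to -8.1 kcal/mol in free energy (low modes after Grimme, 1 M); a plus raises the first reaction's barrier against the second's.

The largest of the four parts is that of the step to free energy; what the step to free energy gives, the last step takes back in part.

For the amide that rearranges and the pair that unites, from enthalpy to free energy (harmonic, 1 atm) the second reaction's barrier shifts by +13.9 and the first reaction's by -0.2 kcal/mol; 14.1 kcal/mol lies between the two steps, and the higher one is the second reaction's.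

The amide is one molecule at the start and still one structure at its saddle point.

The first reaction's step from enthalpy to free energy (harmonic, 1 atm), -0.2 kcal/mol, by its parts: 0.0 from translation, 0.0 from rotation, -0.2 kcal/mol from vibrations.

The imine and the keto amide are two molecules that become one structure at their saddle point, joined through the new bonds C7-C4 and C10-N6.

Of the second reaction's step of +13.9 kcal/mol from enthalpy to free energy (harmonic, 1 atm), translation gives +10.7, rotation +5.8, the vibrations -2.6 kcal/mol.

Put the amide and the imine pair next to each other: translation and rotation, the motion of whole molecules, move the second reaction's barrier by +16.5 and the first reaction's by 0.0 kcal/mol: in the second reaction the vibrations give back a part of what the lost motion costs.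

Back to my two drawings, one molecule going in on the one side and two on the other: the step from enthalpy to free energy is the higher for the reaction from two molecules, as in 100 of 100 pairs of this kind.

Two molecules that move and turn freely become one structure at the saddle point; motions of whole molecules become vibrations, entropy is lost, and at 298.15 K that loss raises the free-energy barrier.

Taking the vinyl shift and then the union of imine and keto amide, the step that moves the barrier most is the step from electronic energy to electronic energy with zero-point energy in the first reaction (-2.7 kcal/mol) and the step from enthalpy to free energy (harmonic, 1 atm) in the second (+13.9 kcal/mol).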